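`C/[CH:2]=[CH:4]/[CH:7]=[CH2:3].O=C(C(F)(F)F)[CH:5]=[CH2:6]`

The question is how the barrier of the cycloaddition with `[CH2:6]=[CH:5]C(=O)C(F)(F)F` responds when the group on C2 of the diene is bromo in place of methyl, and what differs at the transition state.

The drawn structures come first. The methyl member starts from `[CH2:3]=[CH:7]/[CH:4]=[CH:2]/C`, the bromo member from `[CH2:3]=[CH:7]/[CH:4]=[CH:2]/Br`. The varied group stands on C2, an end carbon of the diene that forms a new bond to C5. C5 carries the trifluoromethyl ketone. The other diene end, C3, bonds to C6. Two bonds form, C2-C5 and C3-C6, while C7-C4 rises to a double bond, C3-C7, C4-C2 and C6-C5 each drop to a single bond, and a ring of six atoms closes.

From these structures one would expect the barrier to depend on the filled orbital of the diene meeting the empty orbital of the dienophile. A methyl group on the end carbon should act as a donor and should raise that filled orbital, which would help both forming bonds. The forecaster reasoned that bromine would donate a little through its lone pairs, but that its inductive pull would drain the diene and lower the filled orbital. The forecaster argued that polarizable bromine might recover part of this through attractive contact with the dienophile. The forecaster concluded that the methyl diene would have the lower barrier, and it guessed a definite size for the gap.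

Energies are given in electronic energy at ωB97M-V/def2-TZVP//B3LYP-D3(BJ)/def2-SVP in the gas phase, unless something else is named, and a barrier is counted from the separated molecules. Each member's transition state is the exo one; the endo paths are not compared here. On the order of the two barriers, the blind forecast that the methyl member would have the lower barrier holds: the barrier in electronic energy above the separated molecules at ωB97M-V/def2-TZVP//B3LYP-D3(BJ)/def2-SVP in the gas phase for the bromo member, 15.1 kcal/mol, is higher than that for the methyl member, 13.4 kcal/mol. The blind forecast of 1.5 kcal/mol for the gap by which the methyl member would lie below the other, both barriers taken in electronic energy above the separated molecules at ωB97M-V/def2-TZVP//B3LYP-D3(BJ)/def2-SVP in the gas phase, came out 0.2 kcal/mol too small, which counts as a hit. Read from one member to the other, the barrier in electronic energy above the separated molecules at ωB97M-V/def2-TZVP//B3LYP-D3(BJ)/def2-SVP in the gas phase of the bromo member lies 1.7 kcal/mol above that of the methyl member.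

The transition states come next. By bond order is meant the Wiberg bond order in the IAO basis, at B3LYP-D3(BJ)/def2-SVP. The varied group stands on C2. The bond to ask about then is C2-C5, the one that joins the two substituted carbons. C2-C5 at the transition state of the methyl member, 2.80 Å, is longer than that bond at the transition state of the bromo member, 2.74 Å. The remaining distance and the progress of both forming bonds are the next point. The two members are about the same in the C3-C6 distance, the share of its change in bond order that C3-C6 has made and the share of its change in bond order that C2-C5 has made, all at the transition state. For the two forming bonds inside each member, C3-C6 is further along than C2-C5 at the transition state of the methyl member, and at the transition state of the bromo member, C3-C6 is further along than C2-C5. Along the path, the transition state is early in both members.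

The step ends at the ring products `C[C@H]1C=CCC[C@@H]1C(=O)C(F)(F)F` and `O=C([C@H]1CCC=C[C@@H]1Br)C(F)(F)F`. The reaction energy in electronic energy between the separate, relaxed molecules of the two sides at ωB97M-V/def2-TZVP//B3LYP-D3(BJ)/def2-SVP in the gas phase for the bromo member, -48.1 kcal/mol, is lower than that for the methyl member, -46.0 kcal/mol.

Does the barrier go with the C2-C5 distance at the transition state?

In this pair the lower barrier in electronic energy above the separated molecules at ωB97M-V/def2-TZVP//B3LYP-D3(BJ)/def2-SVP in the gas phase goes with the longer C2-C5 distance at the transition state.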